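Let us begin with what the two channels share. Both have the same two reactants: `[H]/[N:1]=[CH:6]/N`, where N1 is double-bonded to C6, and `C[CH2:9][CH:10]([NH2:7])[CH2:5]C`, an amine on a chain of five carbons. Look at the central carbon of that chain, C10, which carries the amino nitrogen, and at its neighbour C5, a methylene carbon. In the reactant C5 is bonded to C10; in the product it is bonded to C6. You can read that off both channels: C5-C10 breaks, C6-C5 forms, and C6-N1 drops to a single bond. N1 also gains a hydrogen, and both channels have the same product from the first reactant, `CCC(N)N`.

Where do the channels part? At the hydrogen that N1 receives. Here is channel 1: `[H]/[N:1]=[CH:6]/N.CC[CH:10]([NH2:7])[CH2:5]C>>[H]/[N:7]=[CH:10]/CC.C[CH2:5][CH:6](N)[NH2:1]`. In the reactant H7 is bonded to the amino nitrogen N7. H7-N7 breaks, N1-H7 forms, and C10-N7 rises to a double bond, which gives `[H]/N=C/CC`. Now channel 2: `[H]/[N:1]=[CH:6]/N.C[CH2:5][CH:10](N)[CH2:9]C>>C/[CH:9]=[CH:10]\N.C[CH2:5][CH:6](N)[NH2:1]`. In the reactant H9 is bonded to a carbon, C9, on the far side of C10 from C5. H9-C9 breaks, N1-H9 forms, and C10-C9 rises to a double bond, which gives `C/[CH:9]=[CH:10]\N`. At the saddle point of channel 1 the reacting atoms N1, C6, C5, C10, N7 and H7 form a ring of six atoms. In channel 2 the ring has six atoms too, with C9 and H9 in the places of N7 and H7.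

That leaves you with two open questions. How far has each forming and breaking bond come at each saddle point, and how high is each barrier? Bond orders are Wiberg bond orders in the IAO basis, at B3LYP-D3(BJ)/def2-SVP on the data set's geometries.

Take channel 1 and its two new bonds: C6-C5 stands at 24% of its change in bond order at the transition state of channel 1, and N1-H7 stands at 65% of its change in bond order. And the two that break? C5-C10 stands at 63% of its change in bond order, and H7-N7 stands at 68% of its change in bond order. Turn to channel 2 and ask the same of its new bonds: C6-C5 stands at 46% of its change in bond order at the transition state of channel 2, and N1-H9 stands at 19% of its change in bond order. For its breaking bonds, C5-C10 stands at 76% of its change in bond order, and H9-C9 stands at 24% of its change in bond order.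

Now the barriers: what follows is electronic energy at B3LYP-D3/TZVP in the gas phase wherever nothing else is named, with each barrier counted from the separate reactants, each as the data set optimised it on its own. The energies are the RGD1 data set's own, at B3LYP-D3/TZVP; the set assigned each saddle point to its reaction with a trained classifier and reports no path followed from any of them at a DFT level; bond orders and charges are ours, at B3LYP-D3(BJ)/def2-SVP on the data set's geometries. How high are they? From channel 1 to channel 2 the barrier in electronic energy at B3LYP-D3/TZVP in the gas phase (above the separate reactants, each as the data set optimised it on its own) goes up by 10.2 kcal/mol, from 72.7 kcal/mol to 82.9 kcal/mol. Channel 1 has the lower barrier of the two channels told here.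

What sets the two saddle points apart? Does it show between the two sides of the reaction? The reaction energy in electronic energy at B3LYP-D3/TZVP in the gas phase (between the molecules of the two sides, each as the data set optimised it on its own) on channel 1, 8.3 kcal/mol, and that on channel 2, 8.5 kcal/mol, are about the same. Where do the saddle points stand between the two sides? The transition state is central in both channels. Next, the carbon-carbon bonds that change in both channels. The share of its change in bond order that C6-C5 has made at the transition state of channel 1, 24%, is smaller than that at the transition state of channel 2, 46%. The share of its change in bond order that C5-C10 has made at the transition state of channel 2, 76%, is larger than that at the transition state of channel 1, 63%.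

Inside channel 1, compare the new carbon-carbon bond with its neighbours in the ring: N1-H7 is further along than C6-C5 at the transition state of channel 1, and at the transition state of channel 1, C6-C5 is less advanced than C5-C10. Inside channel 2, look at the breaking carbon-carbon bond: at the transition state of channel 2, C5-C10 is further along than C6-C5, and at the transition state of channel 2, H9-C9 is less advanced than C5-C10. How evenly have the four bonds changed in each? The synchronicity at the transition state of channel 2, 0.68, is smaller than that at the transition state of channel 1, 0.81.

Now take the four bonds of each channel as a group: the mean share of their change in bond order that the four forming and breaking bonds have made at the transition state of channel 1, 55%, is larger than that at the transition state of channel 2, 41%. In this pair, does the mean share of change in bond order go along with the barrier? In this pair the lower barrier in electronic energy at B3LYP-D3/TZVP in the gas phase goes with the larger mean share of their change in bond order that the four forming and breaking bonds have made at the transition state.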